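I start with what is drawn. Partner A is `N#CC[N:4]=[N+:9]=[N-:1]`, which bears N1, N4 and N9, and partner B is `C/[CH:5]=[CH:8]/C#N`, which bears C5 and C8. N4 carries a cyanomethyl chain. N9 sits between N4 and N1, and N1 is the free end of the three-nitrogen unit. On the other molecule C5 carries a methyl group and C8 carries a cyano group. The two carbons share a double bond.

Which bonds must change? N4-C8 forms. N1-C5 forms. That closes a ring, so the product is cyclic: `C[C@H]1N=NN(CC#N)[C@@H]1C#N`. At the transition state the reacting atoms form a ring of five atoms. I commit to that and move on.

What would one expect from the structures alone? The forecaster mistook N1 for the nucleophilic end of its molecule, which in an azide is the substituted nitrogen, N4, and reasoned that C5 is the electrophilic carbon of the alkene. It reasoned that negative charge gathering on C8 would be steadied by the cyano group next to it. The forecaster thought the cyanomethyl group on N4 would weaken the donor ability, so the two new bonds should differ only mildly. The N1-C5 contact was therefore expected to be the tighter and further developed one, with N4-C8 expected to stay more open. For the barrier, the forecaster judged the alkene to be only mildly activated, and it thought the cyanomethyl group would push the climb up a bit.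

Now the saddle point itself. How long are the two new contacts there? In the optimised structure N1-C5 at the transition state, 2.04 Å, is shorter than N4-C8, 2.16 Å. For the nitrogen that bears the chain, the blind forecast of 2.30 Å for N4-C8 at the transition state was 0.14 Å too long, which counts as a hit. The forecast of 2.10 Å for N1-C5 was 0.06 Å too long, which counts as a hit.

How far has each bond come? A definition is needed here: by bond order is meant the Wiberg bond order in the IAO basis, by charge the IAO charge, at B3LYP-D3(BJ)/def2-SVP. With that settled, N4-C8 stands at 33% of its change in bond order at the transition state, and N1-C5 stands at 43% of its change in bond order. The blind forecast that N1-C5 would be further along than N4-C8 at the transition state has the numbers leaning in its favour: they put N1-C5 ahead, though not by enough on every measure for a firm call. Where between the two ends does this point lie? I note that the transition state is early.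

Only now the height. One convention before any energy: unless something else is named, an energy here is an electronic energy at M06-2X/def2-TZVP on geometries from B3LYP-D3(BJ)/def2-SVP in the gas phase, and a barrier is counted from the complex of the two partners. The climb comes out as a 26.8 kcal/mol barrier in electronic energy above the complex of the two partners at M06-2X/def2-TZVP//B3LYP-D3(BJ)/def2-SVP in the gas phase. Concerning that height, the blind forecast of 21.0 kcal/mol for the barrier in electronic energy above the complex of the two partners at M06-2X/def2-TZVP//B3LYP-D3(BJ)/def2-SVP in the gas phase was 5.8 kcal/mol too low. Where does the step end? The calculation finds a -19.6 kcal/mol reaction energy in electronic energy between the minima at the two ends of the path at M06-2X/def2-TZVP//B3LYP-D3(BJ)/def2-SVP in the gas phase.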